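`Cl/[CH:8]=[CH:6]\[CH:9]=[CH2:5].O=C1OC[CH:2]=[CH:7]1`

Bonds to make: C5-C2 forms and C8-C7 forms. Those are the only two new bonds. Nothing breaks outright. I write the step down: `Cl/[CH:8]=[CH:6]\[CH:9]=[CH2:5].O=C1OC[CH:2]=[CH:7]1>>O=C1OC[C@H:2]2[CH2:5][CH:9]=[CH:6][C@@H:8](Cl)[C@@H:7]12`.

I take the molecules one at a time. The diene is `Cl/[CH:8]=[CH:6]\[CH:9]=[CH2:5]`. C8 bears the chlorine. C5 is the methylene end. Its partner is `O=C1OC[CH:2]=[CH:7]1`, a lactone ring of five atoms as drawn, and the ring double bond lies between C2 and C7. C7 stands next to the carbonyl carbon.

Now the bookkeeping. C5-C9 drops to a single bond. C6-C8 drops to a single bond. C2-C7 drops to a single bond. C9-C6 rises to a double bond. The product is `O=C1OC[C@H]2CC=C[C@@H](Cl)[C@@H]12`, with a new carbocycle fused to the lactone.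

At the saddle point the reacting atoms form a ring of six atoms, and the approach is exo. I commit to that and move on.

Now I need energies, and a convention for them: the level is B3LYP-D3(BJ)/def2-SVP in the gas phase and the energies are given in electronic energy, unless something else is named; a barrier is counted from the separated molecules. The saddle point and the minima on both sides were optimised there, and each further level is a single point on those structures.

How high is the barrier at the geometry's own level? The calculation finds a 19.9 kcal/mol barrier in electronic energy above the separated molecules at B3LYP-D3(BJ)/def2-SVP in the gas phase. What does the step return? I note a reaction energy of -40.9 kcal/mol in electronic energy between the separate, relaxed molecules of the two sides at B3LYP-D3(BJ)/def2-SVP in the gas phase.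

Next question: what does another basis set give with these same structures? Here I get a 20.8 kcal/mol barrier in electronic energy above the separated molecules at B3LYP-D3(BJ)/6-31G(d)//B3LYP-D3(BJ)/def2-SVP in the gas phase. As for the shift, set against B3LYP-D3(BJ)/def2-SVP, B3LYP-D3(BJ)/6-31G(d)//B3LYP-D3(BJ)/def2-SVP moves the barrier, counted from the separated molecules, by 0.9 kcal/mol, which counts as about the same, both in electronic energy in the gas phase. Beside it stands a reaction energy of -40.0 kcal/mol in electronic energy between the separate, relaxed molecules of the two sides at B3LYP-D3(BJ)/6-31G(d)//B3LYP-D3(BJ)/def2-SVP in the gas phase.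

The third level remains. What does it make of the same saddle point? For the step as a whole it yields a reaction energy of -39.0 kcal/mol in electronic energy between the separate, relaxed molecules of the two sides at ωB97X-D/def2-TZVP//B3LYP-D3(BJ)/def2-SVP in the gas phase. The computed height is a 29.6 kcal/mol barrier in electronic energy above the separated molecules at ωB97X-D/def2-TZVP//B3LYP-D3(BJ)/def2-SVP in the gas phase. For the shift, set against B3LYP-D3(BJ)/def2-SVP, ωB97X-D/def2-TZVP//B3LYP-D3(BJ)/def2-SVP raises the barrier, counted from the separated molecules, by 9.7 kcal/mol, both in electronic energy in the gas phase.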